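`c1(/N=C/[N:6]2[CH2:2][CH2:4][CH2:1][CH2:5][CH2:3]2)n(nc(-c2ccccc2)c1C=O)-c1ccccc1`

You have four rings in front of you. A pyrazole ring sits at the centre, and one phenyl ring hangs on one of its nitrogens. A second phenyl ring sits on the carbon beyond the other nitrogen. Next along the pyrazole comes a carbon with a formyl group, and the carbon after that carries a chain: a nitrogen joined by a double bond to a single carbon, which is bonded in turn to N6 of a piperidine ring. Here is the whole molecule: `c1(/N=C/[N:6]2[CH2:2][CH2:4][CH2:1][CH2:5][CH2:3]2)n(nc(-c2ccccc2)c1C=O)-c1ccccc1`. No bond forms or breaks: this is a piperidine ring passing out of its chair. Look at the moving atoms, C3-C5-C1-C4-C2-N6, which make up the entire piperidine ring. The origin of the energies and coordinates is OrbMol v2 (a neural network potential). Five of these atoms are plain methylene carbons with no substituent, and C1 stands opposite N6. The only link to the rest of the molecule is the bond from N6 to the chain, with the formyl group and the phenyl rings further out.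

Where does the ring go? The two minima are a chair and a boat-like form. Does N6 stay pyramidal, or does it open out along the way? The angle sum at N6 is about 355° in the chair, 360° at the saddle and about 360° in the boat-like form. And how deep is the ring's fold at each stage? The ring's puckering amplitude goes from 0.56 Å in the chair to 0.59 Å in the transition structure and to 0.73 Å in the boat-like form. The potential imitates ωB97M-V/def2-TZVPD. Now turn to the energies: what does the climb cost? The scale is gas-phase electronic energy, from the starting minimum, where nothing else is named. You pay a climb of 8.0 kcal/mol in electronic energy to the saddle point, and you meet a free energy barrier of 7.8 kcal/mol at 298 K (low modes after Grimme). The path was traced from one starting conformer. And what about the far side? The second minimum sits 4.8 kcal/mol above the first in electronic energy. In free energy at 298 K the end lies at 4.4 kcal/mol against the start. Standing in the boat-like form, you face a barrier of 3.2 kcal/mol in electronic energy for the way back. This is the first leg of a ring inversion; the way on to the other chair was not computed.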